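`c1(Br)cc2c(c(coc2cc1)/C=N/c1c(OC[CH:1]=[CH2:4])[c:3]c(Cl)cc1)=O`

How high is the barrier to joining C3 to C1? I begin with the drawing: `c1(Br)cc2c(c(coc2cc1)/C=N/c1c(OC[CH:1]=[CH2:4])[c:3]c(Cl)cc1)=O>>N(/c1ccc(Cl)[c:3]2[C@@H:1](COc21)[CH2:4])=C\c1c(c2c(oc1)ccc(c2)Br)=O`. In kind, the step is an attack of an aryl radical on an allyl group that closes a five-membered ring.

I read the left side. C3 is a ring carbon with an open valence and no hydrogen. One neighbour of C3 carries the chlorine. The other neighbour carries the ether oxygen. From that oxygen a methylene group links to C1, and C1 is double-bonded to the terminal carbon C4. The ring carbon beyond the oxygen-bearing one holds the imine nitrogen.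

Now the right side. C1-C3 forms. C4-C1 falls to a single bond. Nothing breaks as drawn. The new ring holds one oxygen and four carbons. In the product, C4 carries the open valence as a methylene carbon.

Two questions come next. How close are C1 and C3 in the transition state? How long is C4-C1 there?

I take the forming bond. The transition state has C1-C3 measuring 2.36 Å in the transition state, and the product has C1-C3 at 1.52 Å at the path's product end.

Then C4-C1, picture by picture. The reactant has C4-C1 of length 1.32 Å at the reactant end of the path, the transition state C4-C1 at 1.34 Å at the saddle point, and the product C4-C1 at 1.49 Å at the path's end.

Now I need the height. Here gas-phase electronic energy is meant, counted from the minimum at the start of the path. The source of the structures and energies is OrbMol v2 (a neural network potential).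

So I return to my opening question. The calculation shows a 3.4 kcal/mol barrier. A single initial conformer lies behind the barrier.

Where does the step land? The computed answer is a -35.4 kcal/mol reaction energy from one end of the path to the other. The potential was fitted to ωB97M-V/def2-TZVPD.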